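Let us start with what stands on the board. The reactant is `[H]/N=C(/C)[N@H+:2]([O-:6])[CH3:5]`. N2 carries four things: a hydrogen, the methyl carbon C5, the oxide oxygen O6, and the carbon of the amidine unit, which itself holds a methyl group and the imine nitrogen with its hydrogen. N2 is drawn with a positive formal charge and O6 with a negative one, and the two are directly bonded. The product is `[H]/N=C(/C)[NH:2][O:6][CH3:5]`. Here N2 keeps its hydrogen and its link to the amidine carbon, O6 still sits on N2, and the methyl group now sits on O6, with no formal charges left anywhere.

So we read off the changes. C5-N2 breaks, and C5-O6 forms. The methyl group moves from one atom to its direct neighbour, and the bond between N2 and O6 stays in place on both sides of the arrow. The imine side of the molecule is drawn the same in both structures.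

Now the questions. How high is the climb for a methyl carbon that leaves N2 and lands on O6? And how far does the answer depend on the level at which we ask it? We need a convention before any number goes on the board: energies are given in electronic energy at B3LYP-D3(BJ)/def2-SVP in the gas phase, unless something else is named, and a barrier is counted from the minimum at the reactant end of the path. The saddle point and the minima on both sides come from that optimisation, and every other level is a single point on those structures.

For the geometry's own level we write down a barrier in electronic energy above the minimum at the reactant end of the path at B3LYP-D3(BJ)/def2-SVP in the gas phase that comes to 56.4 kcal/mol. Across the whole step the same level yields a reaction energy of -21.2 kcal/mol in electronic energy between the minima at the two ends of the path at B3LYP-D3(BJ)/def2-SVP in the gas phase.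

Now we turn to the second name on our list. There we find a barrier in electronic energy above the minimum at the reactant end of the path at B3LYP/def2-SVP//B3LYP-D3(BJ)/def2-SVP in the gas phase that comes to 55.7 kcal/mol. For the comparison, at B3LYP-D3(BJ)/def2-SVP, in electronic energy, the D3(BJ) dispersion term moves the barrier, counted from the minimum at the reactant end of the path, by 0.7 kcal/mol, which counts as about the same. The two ends of the path are then separated by a reaction energy of -22.6 kcal/mol in electronic energy between the minima at the two ends of the path at B3LYP/def2-SVP//B3LYP-D3(BJ)/def2-SVP in the gas phase.

The remaining level changes both names at once. On the same structures we obtain a barrier in electronic energy above the minimum at the reactant end of the path at M06-2X/def2-TZVP//B3LYP-D3(BJ)/def2-SVP in the gas phase that comes to 59.4 kcal/mol. For the whole step this level has a reaction energy of -19.4 kcal/mol in electronic energy between the minima at the two ends of the path at M06-2X/def2-TZVP//B3LYP-D3(BJ)/def2-SVP in the gas phase. As for the shift in the barrier, set against B3LYP-D3(BJ)/def2-SVP, M06-2X/def2-TZVP//B3LYP-D3(BJ)/def2-SVP raises the barrier, counted from the minimum at the reactant end of the path, by 3.1 kcal/mol, both in electronic energy in the gas phase.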